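`CC(C)(C)[C+]([CH:1]=[CH2:7])/[CH:5]=[CH:9]/C`

Notes to self on this cation. The carbon drawn with the formal positive charge carries a tert-butyl group and two alkenyl arms. One arm is C1 with its methylene end C7, which has two hydrogens and no other substituent. The other arm is C5 and C9, and C9 bears one hydrogen and a methyl group. The two chain ends are therefore different kinds of carbon. The whole step as drawn: `CC(C)(C)[C+]([CH:1]=[CH2:7])/[CH:5]=[CH:9]/C>>CC(C)(C)C1=[CH:5][C@@H:9](C)[CH2:7][CH+:1]1`.

Bonds to track. C7-C9 forms. C7-C1 drops to a single bond. C5-C9 drops to a single bond. The bond between C5 and the carbon that carries the tert-butyl group rises to a double bond. The product `C[C@@H:9]1[CH:5]=C(C(C)(C)C)[CH+:1][CH2:7]1` is a five-membered ring. In it the methyl group stays on C9, the formal charge is drawn on C1, and the tert-butyl group sits on the ring carbon between C1 and C5.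

As drawn, from left to right, this step is a 4 pi electrocyclic ring closure of a pentadienyl cation.

Open questions. How close are C7 and C9 at the saddle point? How far have the new bond and the two old double bonds moved there? Does charge shift at the two ends of the new bond? How high is the climb, and where does the step end?

The bond orders are of Wiberg's kind, in the IAO basis and the charges are IAO charges, at B3LYP-D3(BJ)/def2-SVP. The saddle point has a C7-C9 distance of 2.14 Å at the transition state, set against a C7-C9 distance of 1.54 Å at the product end of the path. The new bond shows a C7-C9 bond order of 0.41 at the transition state, and C7-C9 has made 37% of its change in bond order. The bonds drawn double in the reactant stand at a C7-C1 bond order of 1.45 and a C5-C9 bond order of 1.37. The transition state is early. The path has a single stage.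

Now the charge at the two ends of the new bond. Starting with the methylene end, the calculation has a charge of -0.16 e on C7 at the reactant end of the path and a charge of -0.19 e on C7 at the transition state. The methyl-bearing end shows a charge of 0.04 e on C9 at the reactant end of the path and a charge of -0.01 e on C9 at the transition state.

Energy next. Unless something else is named, an energy here is an enthalpy at ωB97M-V/def2-TZVP on geometries from B3LYP-D3(BJ)/def2-SVP in the gas phase, and a barrier is counted from the minimum at the reactant end of the path. The climb from the open cation comes out as a 7.1 kcal/mol barrier in enthalpy above the minimum at the reactant end of the path at ωB97M-V/def2-TZVP//B3LYP-D3(BJ)/def2-SVP in the gas phase. Does a surrounding medium matter for this climb? Going from the gas phase to the SMD (solvation model based on density) continuum model of acetonitrile at B3LYP-D3(BJ)/def2-SVP, in electronic energy, lowers the barrier, counted from the reactant at its lowest located minimum, by 2.9 kcal/mol. The step closes with a reaction energy of -13.9 kcal/mol in enthalpy between the minima at the two ends of the path at ωB97M-V/def2-TZVP//B3LYP-D3(BJ)/def2-SVP in the gas phase.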